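In `N#Cc1ccc([C:8]2=[CH:3][CH2:10][CH:11]=[CH:6][CH2:7]2)cc1>>N#Cc1ccc(-[c:8]2[cH:3][cH:10][cH:11][cH:6][cH:7]2)cc1.[H][H]`, the bonds H10-C10 and C7-H7 have to break and the bond H10-H7 has to form. Those are the only two bonds broken and the only one made outright. Everything else in the step is a change among carbon-carbon bonds already present.

Where do the two departing hydrogens stand? H10 sits on C10 and H7 on C7, the two methylene carbons of the ring. That ring has six members, in the sequence C8, C3, C10, C11, C6, C7, and then back to C8. C10 and C7 stand opposite each other, three bonds apart whichever way round one counts. Each of them carries one further hydrogen, and that hydrogen stays in place in the product.

What becomes of the carbon ring? The reactant draws two double bonds in it, C3-C8 and C6-C11, kept apart by the two methylene carbons. The product draws the same six carbons as an aryl ring. C10-C3, C10-C11, C8-C7 and C7-C6 gain double-bond character. C3-C8 and C6-C11 give up double-bond character.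

What stays as it is? The cyano group and the aryl ring that carries it appear unchanged on both sides, and the link from that ring to C8 is drawn single on both sides. C8 has no hydrogen in either structure, while C3, C6 and C11 keep one each. H10 and H7 leave as one molecule of dihydrogen, and the other product is two aryl rings joined by that single link.

Energies are electronic, at B3LYP-D3(BJ)/def2-SVP; the barrier is counted from the minimum at the reactant end of the path; each number in a solvent rests on single points at the gas-phase geometries and is set against the gas phase; 0.5 kcal/mol or less counts as about the same. One saddle point separates the reactant from the two products in this step. The calculation finds a barrier of 46.2 kcal/mol in the gas phase for the step.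

In acetonitrile the conductor-like model lowers the barrier by 0.3 kcal/mol and SMD leaves it unchanged to the tenth of a kcal/mol: both count as about the same as in the gas phase. In toluene the conductor-like model lowers the barrier by 0.1 kcal/mol and SMD raises it by 0.2 kcal/mol: both count as about the same as in the gas phase. In the conductor-like model the barrier comes out about the same in acetonitrile and in toluene: 0.2 kcal/mol apart.

Charges are IAO charges. The named atoms are the ring carbons C3, C6, C7, C8, C10 and C11 and the hydrogens H10 and H7: at them H10-C10 and C7-H7 break, H10-H7 forms, C10-C3, C10-C11, C8-C7 and C7-C6 gain double-bond character, and C3-C8 and C6-C11 give up double-bond character. The named atoms bear 0.36 e less charge, whatever its sign, at the transition state than at the reactant end of the path. In every 100 steps computed alike whose named atoms bear over 0.10 e less charge, signs aside, at the transition state, acetonitrile in the conductor-like model lowers the barrier in 31, raises it in 33 and leaves it about the same in 36: this step belongs to the 36 with about the same barrier; in SMD acetonitrile leaves this step's barrier about the same.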